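`F[C:6]([CH:2]=[C:9]=[O:8])=[O:3].FC(F)(F)[CH:4]=[O:10]`

What does the group on C4, trifluoromethyl against hydrogen, do to the barrier of this ring closure and to the transition state behind it?

Start from the drawing of the trifluoromethyl member: `F[C:6]([CH:2]=[C:9]=[O:8])=[O:3].FC(F)(F)[CH:4]=[O:10]>>FC(F)(F)[C@H:4]1[O:3][C:6](F)=[CH:2][C:9](=[O:8])[O:10]1`. The hydrogen member keeps the same partner, `O=C=CC(=O)F`, takes `C=O` as the second molecule and ends at `O=C1C=C(F)OCO1`. Nothing else differs.

Two bonds form, O3-C4 and C9-O10. The product holds a six-membered ring. Reading the rest of the drawing, O3-C6 drops to a single bond, C4-O10 drops to a single bond, C2-C9 drops to a single bond, and C6-C2 rises to a double bond.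

The change sits right on a reacting atom: C4 is the carbon that takes on the new bond to O3. Its neighbour O10 is where the other new bond ends. That leaves several open questions. How high is the barrier in each member? How far have the new bonds come at the transition state, and how evenly? Where does the charge sit on the four atoms that bond?

A note on energies for later: energies are given in electronic energy at ωB97M-V/def2-TZVP//B3LYP-D3(BJ)/def2-SVP in the gas phase, unless something else is named, and a barrier is counted from the separated molecules. For the barrier itself, from the hydrogen member to the trifluoromethyl member the barrier in electronic energy above the separated molecules at ωB97M-V/def2-TZVP//B3LYP-D3(BJ)/def2-SVP in the gas phase goes up by 1.7 kcal/mol, from 4.6 kcal/mol to 6.3 kcal/mol. The geometry's own level gives a second reading: the barrier in electronic energy above the separated molecules at B3LYP-D3(BJ)/def2-SVP in the gas phase for the hydrogen member, -0.2 kcal/mol, and that for the trifluoromethyl member, 0.2 kcal/mol, are about the same.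

Now the two transition states. One convention to keep in mind here: the charges are IAO charges and the bond orders are of Wiberg's kind, in the IAO basis, at B3LYP-D3(BJ)/def2-SVP.

The group stands on C4. The next bond to ask about is O3-C4, and then its partner C9-O10. How far have they come? The mean share of their change in bond order that the two forming bonds have made at the transition state of the trifluoromethyl member, 33%, is larger than that at the transition state of the hydrogen member, 26%. On the place along the path, the transition state is early in both members. Looking inside one member, O3-C4 and C9-O10 are about equally far along at the transition state of the trifluoromethyl member. How evenly do the two bonds change across the pair? The synchronicity at the transition state of the hydrogen member, 0.81, is smaller than that at the transition state of the trifluoromethyl member, 0.97.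

Where does the step end? The reaction energy in electronic energy between the separate, relaxed molecules of the two sides at ωB97M-V/def2-TZVP//B3LYP-D3(BJ)/def2-SVP in the gas phase for the trifluoromethyl member, -19.6 kcal/mol, is higher than that for the hydrogen member, -22.0 kcal/mol.

Back to the atoms, beginning with the carbon that carries the group. The charge on C4 at the transition state of the trifluoromethyl member, 0.25 e, is more positive than that at the transition state of the hydrogen member, 0.18 e. O3, its bonding partner, carries -0.40 e on O3 at the transition state of the trifluoromethyl member, beside -0.42 e on O3 at the transition state of the hydrogen member.

On to the other new bond, C9-O10. C9 carries 0.51 e on C9 at the transition state of the trifluoromethyl member, beside 0.49 e on C9 at the transition state of the hydrogen member. For the oxygen of that pair, the charge on O10 at the transition state of the trifluoromethyl member, -0.40 e, is more negative than that at the transition state of the hydrogen member, -0.35 e.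

Does the charge on O10 at the transition state go along with the barrier here?

In this pair the lower barrier in electronic energy above the separated molecules at ωB97M-V/def2-TZVP//B3LYP-D3(BJ)/def2-SVP in the gas phase goes with the less negative charge on O10 at the transition state.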